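`c1(ccc(cc1)[NH:11][C:6](=[O:4])[C@H:8]1[CH2:10]C[CH2:7][N:1]1[C:5]([c:9]1cc(cc(C(F)(F)F)[cH:3]1)C(F)(F)F)=[O:2])Cl`

We start at the board with what flanks C5-N1. On C5 we have O2 and an aromatic ring, joined through C5-C9, that carries two trifluoromethyl groups. On N1 we have C7, a ring methylene, and C8, a ring carbon with one hydrogen, and both belong to a five-membered ring that closes through N1. From C8 hangs a second amide: C6 holds O4 and a nitrogen, and that nitrogen holds H11 and a chlorophenyl ring. We draw it out: `c1(ccc(cc1)[NH:11][C:6](=[O:4])[C@H:8]1[CH2:10]C[CH2:7][N:1]1[C:5]([c:9]1cc(cc(C(F)(F)F)[cH:3]1)C(F)(F)F)=[O:2])Cl`.

The step is a rotation about the carbon-nitrogen bond in a tertiary amide. C7 and C8 trade places: C7 is on the side of O2 in the form it leaves, C8 in the form it reaches. Energies and structures come from the neural network potential OrbMol v2.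

Our questions go up next. How far does C5-N1 stretch on the way up? Does N1 stay flat or fold at the saddle? Does H11 find O2 anywhere along the path? Do the aromatic ring and the arm on C8 stand still, or do they travel with the turn? And which form ends up lower?

We read the answers off in order, starting at the bond itself. C5-N1 moves from 1.36 Å in the form it leaves to 1.42 Å at the transition state and to 1.34 Å in the form it reaches. The torsion O2-C5-N1-C7 runs from about 5° in the form it leaves to 108° at the saddle point and to about 175° in the form it reaches. The torsion O2-C5-N1-C8 reads -110° in the transition state, against about -160° in the form it leaves and about -10° in the form it reaches. At the transition state both groups on N1 lean away from O2, one on each face of the carbonyl plane. In the form it leaves the total of the bond angles around N1 is 359°, at the saddle point about 350°, in the form it reaches 360°.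

Then we look outward, to the groups at the edges of the drawing. The contact H11···O2 is 3.2 Å in the form it leaves, 2.4 Å in the transition structure and 1.9 Å in the form it reaches. C5-C9 turns as well on the way. In the form it leaves the twist about C5-C9 (zero when flat) is about 50°, at the saddle point about 5°, in the form it reaches about 55°. The group joined through C6-C8 turns as well. The torsion O4-C6-C8-C10 goes from about 100° in the form it leaves to 73° in the transition structure and to about -10° in the form it reaches. The potential imitates ωB97M-V with def2-TZVPD.

Now we total up the path. Gas-phase electronic energy is meant, counted from the starting minimum, unless noted. The molecule pays a climb of 16.3 kcal/mol in electronic energy to the saddle point, and we write beside it a free energy barrier of 15.9 kcal/mol at 298 K (Grimme's treatment of low modes). The barrier comes from one starting conformer. End minus start is 0.3 kcal/mol in electronic energy, too little to call one the lower. In free energy at 298 K, end minus start is -0.3 kcal/mol. Just one of the two paths over the top was followed.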